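Question: how does the ring of `CN1ONCC1=O` come apart into `[CH2-]C#[O+]` and `[H]/N=[O+]\[N-]C`, where along the path does the transition state lie, and how high is the barrier?

Start with the structures as drawn. The reactant, with labels `C[N:3]1[O:2][NH:6][CH2:9][C:4]1=O`, is a ring of five atoms: N3, O2, N6, C9 and C4. N3 carries a methyl group and is bonded to O2 on one side and to the carbonyl carbon C4 on the other. N6 carries a hydrogen and sits between O2 and the methylene carbon C9. C9 is joined to C4, which bears the carbonyl oxygen outside the ring. Two ring bonds break, C9-N6 and N3-C4, and no new bond is made. One fragment keeps C9, C4 and the carbonyl oxygen. The other keeps N3, O2 and N6 with the methyl group and the hydrogen. The reacting atoms form a ring of five atoms at the transition state.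

What would one expect from these structures alone? The forecaster reasoned that N3-C4 is stiffened by the nitrogen lone pair leaning into the carbonyl group. It reasoned that stretching C9-N6 would leave negative charge on C9 next to the carbonyl group, and that N6 could turn toward O2 at once. C9-N6 was therefore expected to change before N3-C4. The forecaster expected no resting point between the two cleavages, so the path should run in one stage. The forecaster judged both fragments to be high in energy, so the transition state should come late. With two bonds lost and none made in return, the forecaster expected a demanding barrier and guessed a value for it.

Now walk along the computed path. Two conventions come first: what follows is electronic energy at B3LYP-D3(BJ)/def2-SVP in the gas phase wherever nothing else is named, with each barrier counted from the minimum at the reactant end of the path, and the bond orders are of Wiberg's kind, in the IAO basis. Look at the two carbon-nitrogen bonds of the ring near the reactant end: 3% into the stretch of the path in which the bonds change, the electronic energy at B3LYP-D3(BJ)/def2-SVP in the gas phase stands at 7.3 kcal/mol above the minimum at the reactant end of the path; C9-N6 is 1.54 Å long (bond order 0.99), N3-C4 is 1.48 Å long (1.05). The same two bonds are the thing to watch near the product end, where the fragments are parting: 97% into that stretch the energy stands at 76.5 kcal/mol; C9-N6 is 2.65 Å long (bond order 0.08), N3-C4 is 2.61 Å long (0.06).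

Between these points lies the top of the profile. In the calculation the transition state comes at 69% of the stretch of the path in which the bonds change. On its position, the blind forecast that the transition state would be late holds: judged by how far the bond changes have come, the transition state is late. The forecast that the path would run in one stage holds: along the path the bonds change in one stage.

Which of the two bonds goes first? The midpoints of the two changes are these: N3-C4 is half changed at 44% of the stretch of the path in which the bonds change, and C9-N6 is half changed at 56% of that stretch. As for the sequence, the blind forecast that C9-N6 would change before N3-C4 along the path has the numbers leaning against it: they put N3-C4 ahead, though not by enough on every measure for a firm call.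

What remains is the height. The path's own summit amounts to an 81.4 kcal/mol barrier in electronic energy above the minimum at the reactant end of the path at B3LYP-D3(BJ)/def2-SVP in the gas phase. A single-point energy on the same geometries yields an 89.4 kcal/mol barrier in electronic energy above the minimum at the reactant end of the path at ωB97M-V/def2-TZVP//B3LYP-D3(BJ)/def2-SVP in the gas phase. Regarding the height, the blind forecast of 39.0 kcal/mol for the barrier in electronic energy above the minimum at the reactant end of the path at B3LYP-D3(BJ)/def2-SVP in the gas phase lies 42.4 kcal/mol under the calculated value.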